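On seeing `C=C[N:3]=[N+:1]=[N-:2].C=CC(=O)[CH:6]=[CH2:4]>>C=CC(=O)[C@@H:6]1[N:2]=[N:1][N:3](C=C)[CH2:4]1`, the forecaster pictured a chain of three nitrogens closing a ring over a terminal double bond. The step drawn here, read from left to right, is a 1,3-dipolar cycloaddition of an azide to an alkene. Partner A is `C=C[N:3]=[N+:1]=[N-:2]`, which bears N1, N2 and N3, and partner B is `C=CC(=O)[CH:6]=[CH2:4]`, which bears C4 and C6. In the drawn product N3 is bonded to C4, N2 is bonded to C6, and a ring of five atoms has closed through N1. Two bonds form, N3-C4 and N2-C6. N3 carries a vinyl group, C6 carries the carbonyl group, and the carbonyl carbon bears a second vinyl group.

How long should the two new bonds be at the transition state? The forecaster reasoned that the carbonyl group on C6 would make C4 the electrophilic end of the double bond. It expected partner A to donate into the empty orbital of partner B. The forecaster concluded that N3-C4 should be the shorter forming bond, and N2-C6 should stay longer at the carbon where negative charge could build.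

How high should the barrier be? The forecaster thought that the vinyl group on N3 would slightly dampen the nucleophilicity of the azide. It judged that the vinyl group on the ketone would do little beyond minor conjugation. The barrier should then resemble those of azide additions to activated alkenes and stay apart from those of fast click-type reactions. Counted from the bound complex, it should also be spared part of the entropic price.

What should the transition state look like? The forecaster pictured both forming bonds still beyond their final lengths. It also pictured a geometry already folded into the ring shape. It concluded that the transition state would be central.

The lengths come now. The optimised saddle point has a single imaginary frequency of 361i cm-1. N3-C4 makes up 47% of the stretching of the two forming bonds in the imaginary mode, and N2-C6 makes up 53% of the stretching of the two forming bonds in the imaginary mode. For the bond at C4, the calculation has N3-C4 measuring 2.05 Å at the transition state, and the path closes with N3-C4 measuring 1.47 Å at the product end of the path. The blind forecast of 2.12 Å for N3-C4 at the transition state came out 0.07 Å too long, which counts as a hit. The bond at C6 comes with N2-C6 measuring 2.27 Å, and its path closes with N2-C6 measuring 1.49 Å at the product end of the path. The blind forecast of 2.35 Å for N2-C6 at the transition state came out 0.08 Å too long, which counts as a hit.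

What does the climb cost? Here the level is ωB97M-V/def2-TZVP//B3LYP-D3(BJ)/def2-SVP in the gas phase, energies are told in free energy (low modes after Grimme, 1 atm) and a barrier is measured from the complex of the two partners, save where something else is named. Reshaping the two partners carries its own price, and the electronic distortion energy of partner B at B3LYP-D3(BJ)/def2-SVP in the gas phase, 5.5 kcal/mol, is smaller than that of partner A, 18.4 kcal/mol. The 18.4 kcal/mol of electronic energy to distort partner A, the 5.5 kcal/mol of electronic energy to distort partner B and the electronic interaction energy of -14.5 kcal/mol between them add up to the barrier of 9.4 kcal/mol in electronic energy above the separated molecules at B3LYP-D3(BJ)/def2-SVP in the gas phase. Next comes a barrier that comes to 21.4 kcal/mol in free energy (low modes after Grimme, 1 atm) above the complex of the two partners at ωB97M-V/def2-TZVP//B3LYP-D3(BJ)/def2-SVP in the gas phase. The blind forecast of 23.0 kcal/mol for the barrier in free energy (low modes after Grimme, 1 atm) above the complex of the two partners at ωB97M-V/def2-TZVP//B3LYP-D3(BJ)/def2-SVP in the gas phase came out 1.6 kcal/mol too high, which counts as a hit. The whole step carries a -20.5 kcal/mol reaction energy in free energy (low modes after Grimme, 1 atm) between the minima at the two ends of the path at ωB97M-V/def2-TZVP//B3LYP-D3(BJ)/def2-SVP in the gas phase.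

What remains is the look of the saddle point. The bond orders are of Wiberg's kind, in the IAO basis and the charges are IAO charges, at B3LYP-D3(BJ)/def2-SVP. The forming bonds show a bond order of 0.38 for N3-C4 at the transition state and a bond order of 0.29 for N2-C6. In the azide chain and the old double bond the calculation has a bond order of 1.39 for N3-N1, a bond order of 2.15 for N1-N2 and a bond order of 1.50 for C4-C6. Along the path the bonds change in one stage. The saddle point carries a synchronicity of 0.86 at the transition state. How far have the new bonds come? N3-C4 stands at 39% of its change in bond order at the transition state, and N2-C6 stands at 30% of its change in bond order. On average the two forming bonds stand at 34% of their change in bond order. The blind forecast that the transition state would be central does not hold: this is an early transition state.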